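The ring of six reacting atoms at the saddle point of `COC[C@H:5]([CH3:9])[O:8][C:1](C)=[O:7]>>COC[CH:5]=[CH2:9].C[C:1](=[O:8])[OH:7]` runs through H9, O7, C1, O8, C5 and C9. The reactant `COC[C@H:5]([CH3:9])[O:8][C:1](C)=[O:7]` is an acetate ester of a secondary alcohol. The products are `[CH2:9]=[CH:5]COC`, allyl methyl ether, and `C[C:1](=[O:8])[OH:7]`, acetic acid. As drawn, from left to right, this step is an ester pyrolysis (syn elimination of an acid from a carboxylic or carbonic ester). C5 is the secondary carbon of the ester: it bears one hydrogen, the alkyl oxygen O8, the methyl carbon C9 and a methoxymethyl group, and it is a stereocentre as drawn. C9 carries three hydrogens, and H9 is the one of them that moves. C1 is the carbonyl carbon of the acetyl group: it bears a methyl group, a double bond to O7 and a single bond to O8. The oxygen of the methoxy group is joined to C5 through a methylene carbon, and this group stands outside the ring of reacting atoms, as does the methyl group on C1. Two bonds break, H9-C9 and C5-O8, and one bond forms, H9-O7. The hydrogen H9 thus passes from the methyl carbon C9 to the carbonyl oxygen O7, and the ester oxygen O8 parts from C5 while staying on C1. C9-C5 rises to a double bond, which is the terminal alkene of the ether product. There C9 is a methylene end with two hydrogens, and C5 bears one hydrogen and the methoxymethyl group, which passes into the product with its own bonds unchanged. The alkene has no stereocentre. At the other end of the ring, O8-C1 rises to a double bond and C1-O7 drops to a single bond, so the two oxygens trade roles: O7, the carbonyl oxygen of the ester, is the hydroxyl oxygen of the acid, with H9 on it, and O8, the alkyl oxygen of the ester, is the carbonyl oxygen of the acid. The acid keeps the methyl group on C1. One molecule goes in and two come out. Energies are electronic, at B3LYP-D3(BJ)/def2-SVP in the gas phase, counted from the minimum at the reactant end of the path; how far a bond has come means the share made of its change in Wiberg bond order between the path's two ends. The step has a barrier of 44.6 kcal/mol and a reaction energy of +15.1 kcal/mol. The saddle point has H9-O7 at 1.31 Å (bond order 0.36), H9-C9 at 1.32 Å (bond order 0.47) and C5-O8 at 2.08 Å (bond order 0.30). On the mean the three forming and breaking bonds have come 55% of their way at the saddle point; the 208 steps of its class computed alike show a median of 53%, eight of ten between 50% and 55%: this step lies at the upper edge of that span, within a point of its end. Of these steps the half with a reaction energy of +8.8 kcal/mol or under has its saddle points at a median of 52%, the other half at 53%: within a point of each other: in this class the two halves do not part; this step is of the more uphill half. Three classes computed alike, in the order of their median reaction energies, each with that median and with the median of how far the bonds have come at its saddle points: 281 steps of the kind a 1,3-dipolar cycloaddition of a nitrile imine to an alkene: -56.1 kcal/mol, 23%; 153 steps of the kind a hetero-Diels-Alder reaction of a heterodiene with an alkene: -28.7 kcal/mol, 36%; this step's own class, 208 steps: +8.8 kcal/mol, 53%. A next step of this step's class has 3 points to allow for around the class's median: eight of ten or more of its steps keep within that.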